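`c1ccc(-n2cc(CO[C@H]3C[C:6](=[O:1])[C@@H]4OC[C@H]3O4)nn2)cc1.[IrH+:7]<-1<-2<-3<-45(<-[NH2:3]CC[N:5]5S(=O)(=O)c5ccc(cc5)C)<-[c]5([c]4([c]1(C)[c]2(C)[c-]53C)C)C`

Next to the metal Ir7 sit the hydride H7, the amine nitrogen N3 with its hydrogen H3, the sulfonyl-bearing nitrogen N5 and the carbons of a methyl-bearing ring. The partner is a ketone, with O1 on carbon C6, and it carries an ether arm that ends in a phenyl-substituted triazole. The step reads `c1ccc(-n2cc(CO[C@H]3C[C:6](=[O:1])[C@@H]4OC[C@H]3O4)nn2)cc1.[IrH+:7]<-1<-2<-3<-45(<-[NH2:3]CC[N:5]5S(=O)(=O)c5ccc(cc5)C)<-[c]5([c]4([c]1(C)[c]2(C)[c-]53C)C)C>>c1ccc(-n2cc(CO[C@H]3C[C@@H:6]([OH:1])[C@@H]4OC[C@H]3O4)nn2)cc1.[Ir+:7]<-1<-2<-3<-45(<-[c]6(C)[c-]1([c]2([c]4([c]63C)C)C)C)[N:5](S(=O)(=O)c1ccc(C)cc1)CC[NH:3]5`. OrbMol v2 (a neural network potential) gave geometries and energies. At the start Ir7 holds pentamethylcyclopentadienyl and a tosylated ethylenediamine. Arrows mark ligand atoms that lend electrons to the metal, and neighbouring carbons with arrows are held side-on as one unit. The charges drawn on the metal and on its ring cancel, and the complex is neutral. At the start and at the end the two drawn molecules make up a single complex. As the drawing has it, C6-H7 and O1-H3 form while Ir7-H7 and N3-H3 break. What happens here is the reduction of a carbonyl group by an iridium hydride and the amine bound beside it. Within the ketone partner, C6 belongs to a bicyclic frame, and the ring carbon beside it carries the two oxygens of an acetal.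

The forecaster was given the drawing, the kind of step, the method and a note on the starting form, but no number. The forecaster reasoned that the electron-rich methylated ring pushed density into the iridium and made H7 strongly hydridic, while the tosyl group on N5 withdrew electrons, promising a well-stabilised amido donor and leaving H3 on N3 fairly acidic. It treated the catalyst as a matched pair, with hydridic H7 and protic H3 held together around C6 and O1. It judged the ketone activated, for C6 lay beside a carbon bearing two acetal oxygens whose inductive pull made it more electrophilic, and the rigid bicyclic frame left one face open. A contact of the triazole arm with the catalyst in the starting minimum seemed able to add a little to the climb counted from there. The forecaster reasoned that in the gas phase nothing around the partners stabilised the charge separation, yet the contact of N3-H3 with O1 compensated for this. The forecaster pictured one concerted, asynchronous saddle point with the hydride leading, and an early one, as the hydride was strong and the ketone activated, leaving Ir7-H7 only modestly stretched and C6-H7 still long. Weighing these electronics against the cost of breaking the pre-complex and distorting the ketone, it settled on a low barrier.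

The account of the calculation opens on the hydride. Ir7-H7 is 1.60 Å before the step and 1.93 Å at the transition state. On Ir7-H7 at the saddle point the forecaster gave 1.71 Å, which is 0.22 Å too short. At the transition state C6-H7 is 1.20 Å, after the step 1.10 Å. The guess for C6-H7 in the transition structure, 1.62 Å, lay 0.42 Å too long. The hydride still bridges metal and carbon at the transition state, nearer to carbon, while the proton is on the move. N3-H3 runs from 1.02 Å before the step to 1.12 Å at the saddle. O1-H3 is 0.98 Å after the step. The saddle-point length of O1-H3 is left out, as the method fixes it less well. The carbonyl group and the nitrogen ligands of the metal complete the picture of the lengths. O1-C6 is 1.21 Å before the step, 1.33 Å at the saddle point and 1.41 Å after the step. Ir7-N3 is 2.14 Å before the step, 2.10 Å at the transition state and 1.99 Å after the step, and before the step Ir7-N5 is 2.12 Å, at the saddle point 2.07 Å, after the step 2.01 Å. Two angles describe the hydrogens in transit. The angle Ir7-H7-C6 measures 153° in the transition state, and the angle N3-H3-O1 is 166° in the transition structure.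

OrbMol v2 aims to copy ωB97M-V/def2-TZVPD; a small network trained at that level on similar steps corrected the electronic energies. Electronic energies contain no zero-point energy, and a hydrogen moves in this step. Barriers count from the first minimum, in gas-phase electronic energy. The step takes a climb of 14.6 kcal/mol to the saddle point. Only one starting arrangement and conformer of the partners was followed. For the barrier the guess was 9.0 kcal/mol, 5.6 kcal/mol too low. The end lies at 0.9 kcal/mol against the start, which counts as level.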